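A: In `CO/[CH:5]=[CH:3]/[CH2:8][B:9](F)F` the methoxy group sits on C5, an alkene carbon, and the difluoroboryl group sits on C8, with C3 between them. In `C[Si](C)(C)/[CH:5]=[CH:3]/[CH2:8][B:9](F)F` a trimethylsilyl group stands on C5 in its place.

B: What has to change in the bonds?

A: The drawn reaction is `CO/[CH:5]=[CH:3]/[CH2:8][B:9](F)F>>CO[C@@H:5]([CH:3]=[CH2:8])[B:9](F)F`. B9-C5 forms and B9-C8 breaks, while C8-C3 rises to a double bond and C3-C5 drops to a single bond. The varied group stands on C5, an atom that gains a bond.

B: What would one predict from the structures alone?

A: The forecaster reasoned that the oxygen lone pair should stabilise the methoxy reactant through conjugation with the alkene. It expected that conjugation to be lost as C5 bonds to boron. The forecaster argued that the oxygen next to C5 would also destabilise the anionic character developing there. The forecaster thought that the trimethylsilyl reactant would gain little from conjugation. It reasoned that the carbon-silicon bond should stabilise negative character on C5. The forecaster concluded that the trimethylsilyl member would have the lower barrier, and it guessed a size for the gap. Unless something else is named, an energy here is an electronic energy at ωB97M-V/def2-TZVP on geometries from B3LYP-D3(BJ)/def2-SVP in the gas phase, and a barrier is counted from the reactant at its lowest located minimum. The order of the members: the blind forecast that the trimethylsilyl member would have the lower barrier holds: the barrier in electronic energy above the reactant at its lowest located minimum at ωB97M-V/def2-TZVP//B3LYP-D3(BJ)/def2-SVP in the gas phase for the trimethylsilyl member, 28.7 kcal/mol, is lower than that for the methoxy member, 40.1 kcal/mol. The blind forecast of 4.0 kcal/mol for the gap by which the trimethylsilyl member would lie below the other, both barriers taken in electronic energy above the reactant at its lowest located minimum at ωB97M-V/def2-TZVP//B3LYP-D3(BJ)/def2-SVP in the gas phase, came out 7.4 kcal/mol too small.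

B: And from one member to the other, in a single figure?

A: Set side by side, the barrier in electronic energy above the reactant at its lowest located minimum at ωB97M-V/def2-TZVP//B3LYP-D3(BJ)/def2-SVP in the gas phase of the methoxy member lies 11.4 kcal/mol above that of the trimethylsilyl member.

B: Now the transition states. What sits on C5 there?

A: Charges are IAO charges and bond orders are Wiberg bond orders in the IAO basis, at B3LYP-D3(BJ)/def2-SVP. At the carbon that carries the varied group, the charge on C5 at the transition state of the methoxy member, -0.03 e, is more positive than that at the transition state of the trimethylsilyl member, -0.51 e.

B: How far have B9-C5 and B9-C8 come?

A: The mean share of their change in bond order that the two forming and breaking bonds have made at the transition state of the methoxy member, 56%, is larger than that at the transition state of the trimethylsilyl member, 49%. Along the path, the transition state is central in both members.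

B: And the remaining reacting atoms?

A: The two members are about the same in the charge on B9, the charge on C8 and the synchronicity, all at the transition state.

B: Where does each step end?

A: Between the two sides of the step, the reaction energy in electronic energy between the separate, relaxed molecules of the two sides at ωB97M-V/def2-TZVP//B3LYP-D3(BJ)/def2-SVP in the gas phase for the methoxy member, 8.4 kcal/mol, is higher than that for the trimethylsilyl member, -3.7 kcal/mol.

B: And the barriers at the level of the geometries themselves?

A: The barrier in electronic energy above the reactant at its lowest located minimum at B3LYP-D3(BJ)/def2-SVP in the gas phase for the trimethylsilyl member, 29.1 kcal/mol, is lower than that for the methoxy member, 40.3 kcal/mol.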